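In `Brc1ccc([C:6]#[N+:2][CH-:5][C:10]2=[C:9]([CH3:4])CCC2)cc1>>Brc1ccc(/[CH:6]=[N:2]/[CH:5]=[C:10]2/CCC[C:9]2=[CH2:4])cc1`, the bond H4-C6 has to be made and the bond H4-C4 has to be broken. The step drawn here, read from left to right, is a [1,6] shift of hydrogen from a methyl group, cis to the dipole on the far carbon of the vinyl group, to the nitrile carbon of a C-vinyl nitrile ylide, giving a 2-azatriene.

The reactant carries two formal charges, plus on N2 and minus on C5. N2 is joined to C6 by a triple bond and to C5 by a single bond. C6 bears a phenyl ring with bromine para to it. C5 bears one hydrogen and is bonded to C10. C10 and C9 are the two alkene carbons of a five-membered carbocycle whose other three members are methylene groups. C9 bears the methyl carbon C4, and H4 is one of the three hydrogens on C4. The chain that links the donor carbon to the receiving carbon runs C4, C9, C10, C5, N2, C6, six atoms in all. In the product, C6 holds the former H4, the aryl ring and a double bond to the nitrogen. C4 has become a terminal methylene group, and C4-C9 rises to a double bond. C9-C10 drops to a single bond, and C10-C5 rises to a double bond. C5 keeps its place between N2 and C10 and carries one hydrogen. The product bears no formal charges.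

No structure was relaxed in a solvent model: each such model acts on the gas-phase geometries as they are; all barriers rest on electronic energies from B3LYP-D3(BJ)/def2-SVP; a barrier is counted from the reactant at its lowest located minimum. This step's barrier is 15.3 kcal/mol in a conductor-like polarizable continuum model of acetonitrile and 16.0 kcal/mol in the SMD (solvation model based on density) continuum model of acetonitrile: a change of +0.7 kcal/mol. Looking at all 166 counted steps of this class, the shift of the barrier has +0.6 kcal/mol as its median and +0.5 kcal/mol to +0.8 kcal/mol as the span of eight in ten; this step, itself counted, lies within that span. Should a further step of the class come up, the class's rule gives that step's barrier in the SMD model of acetonitrile as the one in the conductor-like model of acetonitrile plus 0.6 kcal/mol, the margin being 0.2 kcal/mol, the span's greatest distance from the median; the margin is on the shift alone, not on how true either model is. Taking this step as the case, 15.3 kcal/mol plus 0.6 kcal/mol is 15.9 kcal/mol; the calculation in the SMD model of acetonitrile gives 16.0 kcal/mol, so that 0.1 kcal/mol lies between the two, inside the margin; had nothing been added, 0.7 kcal/mol would lie between the two.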